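`C[C:6](=[CH2:9])[C:1](C)=[O:8].C1C[CH:2]=[CH:5]O1>>C[C:6]1=[C:1](C)[O:8][C@H:5]2OCC[C@H:2]2[CH2:9]1`

`C[C:6](=[CH2:9])[CH:1]=[O:8].C1C[CH:2]=[CH:5]O1>>C[C:6]1=[CH:1][O:8][C@H:5]2OCC[C@H:2]2[CH2:9]1`

One class holds both reactions shown: taken from left to right as drawn, either one is a hetero-Diels-Alder reaction of a heterodiene with an alkene.

One change separates the two drawings: the group on C6 is an acetyl group in the acetyl member and a formyl group in the formyl member. C1 therefore carries a methyl group in the acetyl member and a hydrogen in the formyl member. Left-hand side, both members: two molecules. One is the open-chain carbonyl partner, where C6 bears a methylene end (C9) and the carbonyl carbon C1, whose oxygen is O8. The other is the five-membered ring with one ring oxygen and the double bond C2-C5; C5 is the ring carbon bonded to that oxygen. Right-hand side: one molecule, two fused rings. New bonds in both members: C9-C2 and O8-C5. They close a six-membered ring of C6, C1, O8, C5, C2 and C9, which shares C2-C5 with the five-membered ring. Gone are the double bonds C9-C6, C1-O8 and C2-C5: each is single on the right. C6-C1, single on the left, is a double bond on the right. Placement of the change: on both sides the methyl group or hydrogen sits directly on C1, an atom whose bonds change, and C1 is next to C6 and O8. On the right, C1 is a ring carbon.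

Either member's reaction energy is a difference between the separate, relaxed molecules of the two sides: right-hand side less left-hand side; the reaction energies compared are electronic ones, from the single level B3LYP-D3(BJ)/def2-SVP; the structures of reactants and products were optimised once, in the gas phase, and both media use them; two reaction energies within 1.0 kcal/mol of each other are too close to call; otherwise the more negative one is named as the lower. In the gas phase the acetyl member shows a reaction energy of -32.1 kcal/mol, the formyl member one of -33.4 kcal/mol, so that the formyl member lies 1.3 kcal/mol lower. In a conductor-like polarizable continuum model of acetonitrile the reaction energy of the acetyl member is -29.6 kcal/mol and that of the formyl member -31.3 kcal/mol; the difference comes to 1.7 kcal/mol, and the lower value belongs to the formyl member. Run the formyl member's reaction forwards and the acetyl member's backwards, on paper: the energy of that exchange is the formyl member's reaction energy less the acetyl member's. From the gas phase to the conductor-like model of acetonitrile, +2.5 kcal/mol is the shift of the acetyl member's reaction energy and +2.1 kcal/mol that of the formyl member's; that takes the difference from -1.3 kcal/mol to -1.7 kcal/mol: a change of 0.4 kcal/mol. For 112 pairs from 141 reactions of the class, one reaction energy shifts by 2.4 kcal/mol and a pair's difference by 0.6 kcal/mol (median sizes); in eight pairs out of ten the difference changes by 1.3 kcal/mol at most; a lower member can be named in the gas phase in 76 pairs: in the conductor-like model of acetonitrile the same member is lower in 73, the other in none, and the call is too close in 3; this pair was itself counted. On a further pair from this class, the difference in the conductor-like model of acetonitrile can be put equal to the one in the gas phase, a rule that is off by 1.3 kcal/mol or less eight times out of ten; the ranking is kept in 73 of 76 ranked pairs; for a single reaction energy the median shift is 2.4 kcal/mol, two times the difference's 0.6 kcal/mol or more; the accuracy of the continuum model is not what these counts test. This pair: a change of 0.4 kcal/mol in the difference, within the 1.3 kcal/mol that covers eight pairs in ten; the ranking is the same both times: the formyl member lies lower in the gas phase and in the conductor-like model of acetonitrile.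

How often such an estimate holds was counted on some computed cases of the class; for further cases it may hold less often.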